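`C[NH:9][N:1]=[O:10].N/[CH:4]=[CH:8]/[NH2:2]`

The forecaster thought at once of an ene-type step with six atoms closing a ring. I retell its reasoning before I look at any number. The forecaster reasoned that two amino groups would push electron density onto the alkene carbons, so that C4 would be strongly nucleophilic. It reasoned that the nitroso oxygen would readily accept such a carbon, which is probably a mistake, since in a nitrosamine that oxygen is itself electron-rich and nucleophilic. The forecaster argued that this supposed polar match should bring the barrier below that of a hydrocarbon ene reaction. It thought that passing a hydrogen from one nitrogen to another through the ring would cost little, and it expected the accepting nitrogen to stay reasonably basic. The forecaster expected the carbon-oxygen bond to run ahead of the hydrogen transfer, since it thought the push would come from the carbon end. O10-C4 should then be partly made at the saddle point, while N2-H2 should be only slightly stretched. The forecaster judged that the bond orders would stand midway overall, and it guessed a central transition state.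

Now I go through the structures myself. The whole step is `C[NH:9][N:1]=[O:10].N/[CH:4]=[CH:8]/[NH2:2]>>[H]/[N:2]=[CH:8]/[CH:4](N)[O:10][NH:1][NH:9]C`. I fix the names: partner A is `N/[CH:4]=[CH:8]/[NH2:2]`, which bears N2, C4, H2 and C8, and partner B is `C[NH:9][N:1]=[O:10]`, which bears N1, N9 and O10. What must happen? N1-H2 forms. O10-C4 forms. N2-H2 breaks. On the drawing, N2-C8 rises to a double bond, C8-C4 drops to a single bond, N1-O10 drops to a single bond. N9 is the labelled atom that stays outside the ring.

I start with geometry. I take the carbon-oxygen contact. The optimised saddle point has O10-C4 measuring 2.13 Å at the transition state, against O10-C4 measuring 1.45 Å at the product end of the path. On that distance, the blind forecast of 1.95 Å for O10-C4 at the transition state is 0.18 Å shorter than the calculated value.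

Next the hydrogen. I begin from N2-H2 measuring 1.02 Å at the reactant end of the path. At the top of the path I find N2-H2 measuring 1.53 Å at the transition state and N1-H2 measuring 1.13 Å. The forecast of 1.15 Å for N2-H2 is 0.38 Å shorter than the calculated value.

How far has each bond come? I need a convention: by bond order is meant the Wiberg bond order in the IAO basis, by charge the IAO charge, at B3LYP-D3(BJ)/def2-SVP. For the bond that breaks, N2-H2 has made 75% of its change in bond order at the transition state. For the new bond to hydrogen, N1-H2 has made 74% of its change in bond order. For the contact of oxygen and carbon, O10-C4 has made 33% of its change in bond order. I commit to the sequence as computed: along the path O10-C4 lags behind N2-H2, and along the path O10-C4 lags behind N1-H2. The blind forecast that the carbon-oxygen bond would run ahead of the hydrogen transfer does not hold. I also note that on average the three forming and breaking bonds stand at 61% of their change in bond order at the transition state. As for where the saddle point lies, the blind forecast that the transition state would be central does not hold: the saddle point is late.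

What moves in the imaginary mode? There is a single imaginary frequency of 377i cm-1, and of the stretching of the three forming and breaking bonds in the imaginary mode, N2-H2 makes up 74%.

Now the energy. I state the convention once: the level is M06-2X/def2-TZVP//B3LYP-D3(BJ)/def2-SVP in the gas phase and the energies are given in electronic energy, unless something else is named; a barrier is counted from the separated molecules. I split the climb into its parts, and the 58.7 kcal/mol of electronic energy to distort partner A, the 11.7 kcal/mol of electronic energy to distort partner B and the electronic interaction energy of -44.3 kcal/mol between them add up to the barrier of 26.1 kcal/mol in electronic energy above the separated molecules at B3LYP-D3(BJ)/def2-SVP in the gas phase. Between the two partners, the electronic distortion energy of partner B at B3LYP-D3(BJ)/def2-SVP in the gas phase, 11.7 kcal/mol, is smaller than that of partner A, 58.7 kcal/mol. Then I take the single-point value, and the calculation yields a barrier in electronic energy above the separated molecules at M06-2X/def2-TZVP//B3LYP-D3(BJ)/def2-SVP in the gas phase that comes to 39.0 kcal/mol. Set against that height, the blind forecast of 18.0 kcal/mol for the barrier in electronic energy above the separated molecules at M06-2X/def2-TZVP//B3LYP-D3(BJ)/def2-SVP in the gas phase lies 21.0 kcal/mol under the calculated value.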